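Look at the two molecules you are given, and you will see that they are the same molecule drawn twice: `O=C=CC(F)(F)F`. In the labelled drawing `O=[C:4]=[CH:1]C(F)(F)F` the carbon C1 carries a hydrogen and a trifluoromethyl group, and its neighbour C4 carries the oxygen. The partner `O=[C:8]=[CH:5]C(F)(F)F` repeats this, with the trifluoromethyl group on C5 and the oxygen on C8. Now look at the product, `O=[C:4]1[C@@H:1](C(F)(F)F)[C:8](=O)[C@@H:5]1C(F)(F)F`. It is a four-membered ring of carbon atoms, with two carbonyl groups opposite each other and a trifluoromethyl group on each of the other two ring carbons.

Which bonds must change? C1-C8 forms and C4-C5 forms. Inside each partner, C1-C4 drops to a single bond, and C5-C8 drops to a single bond.

What would you say from the drawings alone? A forecaster who saw only the structures reasoned as follows. The forecaster argued that the trifluoromethyl groups should make C1 and C5 poorer nucleophiles, and that this should push the barrier up. It reasoned that both new bonds should demand distortion of the linear partners, which should add to the cost. The forecaster thought that identical partners and two new bonds of the same type should give a symmetric saddle point, with C1-C8 and C4-C5 expected to form to the same extent. The forecaster pictured a path that would have neither a plateau nor an intermediate on it. The forecaster judged that the saddle point should lie about midway between the two ends.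

Now walk along the path yourself. Two conventions come with us. On the energies: unless something else is named, an energy here is an electronic energy at B3LYP-D3(BJ)/def2-SVP in the gas phase, and a barrier is counted from the complex of the two partners. On the bookkeeping of the bonds, the charges are IAO charges and the bond orders are of Wiberg's kind, in the IAO basis.

Stop on the way up and look at the two gaps between the partners, the one from C1 to C8 and the one from C4 to C5. In the calculation, 25% into the stretch of the path in which the bonds change, the electronic energy at B3LYP-D3(BJ)/def2-SVP in the gas phase stands at 22.1 kcal/mol above the complex of the two partners; C1-C8 is 1.96 Å long (bond order 0.38), C4-C5 is 2.73 Å long (0.04).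

How high is the top? The path's own summit shows a barrier in electronic energy above the complex of the two partners at B3LYP-D3(BJ)/def2-SVP in the gas phase that comes to 25.2 kcal/mol. On the same geometries, the second method has a barrier in electronic energy above the complex of the two partners at ωB97M-V/def2-TZVP//B3LYP-D3(BJ)/def2-SVP in the gas phase that comes to 28.7 kcal/mol. As for the height, the blind forecast of 32.0 kcal/mol for the barrier in electronic energy above the complex of the two partners at B3LYP-D3(BJ)/def2-SVP in the gas phase was 6.8 kcal/mol too high.

Where does that summit sit? The blind forecast that the transition state would be central holds: judged by how far the bond changes have come, the transition state is central.

Next, keep your eye on the same two distances and go to the product end, where the ring is drawn closed. There, 98% into the stretch of the path in which the bonds change, the electronic energy at B3LYP-D3(BJ)/def2-SVP in the gas phase stands at 1.1 kcal/mol above the complex of the two partners; C1-C8 is 1.55 Å long (bond order 0.90), C4-C5 is 1.67 Å long (0.84).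

Do the two new bonds keep pace with each other? On the sequence: the blind forecast that the two bonds would change together along the path does not hold: along the path C4-C5 lags behind C1-C8.

And does the path pause anywhere on its way? The forecast that the path would run in one stage holds: along the path the bonds change in one stage.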